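Next to the moving bond, the pyrrole ring offers its nitrogen with a side arm, and the benzothiophene offers its fused rim. The whole molecule: `c1cc(COc2ccc(cc2)-[c:8]2[n:7]([c:5](-[c:2]3[c:12]4[cH:3]cccc4s[cH:6]3)[cH:9]c2)[CH2:13][C:4](N/C(N)=N/[H])=O)ccc1` The moving part is C5-C2, the bond joining the pyrrole ring to the thiophene ring of the benzothiophene. Of the four atoms beside the axis, N7 bears a methylene carbon, C9 bears a hydrogen, C12 belongs to a fused ring and C6 bears a hydrogen. The side arm runs from C13 through the carbonyl carbon C4 to the acylguanidine, and the benzyloxyphenyl group hangs on C8, across the pyrrole ring from C5. No bond forms or breaks: this is a biaryl-type turn through the plane. Going through the plane brings N7 past C6 and C9 past C12. All the numbers in these notes come from one calculation. OrbMol v2 (a neural network potential) gave energies and coordinates.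

The forecaster started from the drawing alone and saw crowding on both flanks of the bond, even without a true ortho substituent on either far side. On one flank the methylene C13 pointed into the bay and pressed its hydrogens against C6-H6, a contact judged costly enough by itself. On the other flank C9-H9 met H3 across the fusion carbon C12, a hydrogen-to-hydrogen contact softened by the outward splay of the bonds on the rings. Some stabilisation from the electron-rich rings lining up was allowed for, but it looked too weak to pay for those contacts, and a strongly twisted minimum, a little short of perpendicular, was the call. At the flat saddle the forecaster pictured bond angles opening, rings buckling and C13 swinging its carbonyl arm above the plane, leaving only H13 facing H6. That relief pointed to a moderate barrier, above a simple phenylpyrrole and well below a locked biaryl. This passage also seemed the easier one, as the alternative would push C13 toward H3.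

Time for the calculation. Energies are gas-phase electronic energy, counted from the starting form. The path tops out at a saddle point 7.0 kcal/mol above the start. The path started from one initial conformer. The guess for the barrier, 9.0 kcal/mol, was 2.0 kcal/mol too high. The end lies 1.5 kcal/mol above the start, which leaves a return barrier of 5.5 kcal/mol. How far does the bond turn along the way? The twist about C5-C2 runs from about 45° at the start to 3° in the transition state and to about 55° at the end. The forecast of 60° for the twist at the start was about 15° too wide. The potential imitates ωB97M-V with def2-TZVPD.

Which hydrogens meet at the top of the climb? Where N7 passes C6, H13···H6 closes to 1.95 Å at the saddle point. At the transition state, where C9 meets C12, H9···H3 is down to 1.76 Å. Now the side arm on N7. A turn about C13-N7 comes with the motion. At the transition state the torsion angle C4-C13-N7-C8 comes to 107°. Back on the biaryl bond itself, the geometry reads like this. At the transition state the torsion angle N7-C5-C2-C12 comes to -179°. C5-C2 keeps the value 1.47 Å from start to end. The angle C5-C2-C6 is 126° at all three points. Only this passage was computed, not the one that brings N7 past C12.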